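`c1ccc(C[C@H:5]2[CH:4]=[CH:9][CH2:7]2)cc1>>c1ccc(C/[CH:5]=[CH:4]/[CH:9]=[CH2:7])cc1`

`c1cc([C@H:5]2[CH:4]=[CH:9][CH2:7]2)ccn1>>c1cc(/[CH:5]=[CH:4]/[CH:9]=[CH2:7])ccn1`

The two reactions drawn here belong to one class: read from left to right, each is an electrocyclic ring opening of a cyclobutene.

The benzyl member and the 4-pyridyl member share one reacting skeleton, the atoms C5, C4, C9 and C7. Each reactant is a cyclobutene with a single substituent, and its ring has four carbon atoms. In both, C5 is the ring carbon that bears the substituent and one hydrogen, C7 is a methylene, and C4 and C9 are joined by the ring's double bond. The bond changes are the same in the two reactions: C5-C7 breaks and the ring opens; C5-C4 rises to a double bond; C9-C7 rises to a double bond; C4-C9 drops to a single bond. The one group that is changed stands on C5, an atom of the breaking bond. In the benzyl member that group is a phenyl ring bound to C5 through a methylene carbon. In the 4-pyridyl member it is a pyridine ring bound to C5 directly, through the ring carbon opposite the nitrogen. Each product is an open-chain diene with a terminal methylene at C7: the benzyl member gives a chain that ends in the benzyl group at C5, and the 4-pyridyl member a chain that ends in the pyridine ring at C5.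

Every barrier below is computed at B3LYP-D3(BJ)/def2-SVP in the gas phase; the two barriers have the same kind of zero: the reactant at its lowest located minimum; one set of geometries, from B3LYP-D3(BJ)/def2-SVP, serves both kinds of energy, and the harmonic frequencies come from there too; which barrier is the lower is said only for gaps over 1.0 kcal/mol; to get the zero-point-corrected energy, the harmonic vibrations' zero-point energy is added to the electronic energy. The barriers in electronic energy are 33.4 kcal/mol for the benzyl member and 28.1 kcal/mol for the 4-pyridyl member: the 4-pyridyl member has the lower barrier, by 5.3 kcal/mol. In the zero-point-corrected energy the calculation gives 31.4 kcal/mol for the benzyl member and 26.5 kcal/mol for the 4-pyridyl member; the 4-pyridyl member's is the lower by 4.9 kcal/mol. The change from electronic energy to the zero-point-corrected energy moves the benzyl member's barrier by -2.0 kcal/mol and the 4-pyridyl member's by -1.6 kcal/mol; the gap between the two, counted as the 4-pyridyl member's barrier less the benzyl member's, changes from -5.3 kcal/mol to -4.9 kcal/mol, by 0.4 kcal/mol. For the 177 pairs counted in this class, which 120 reactions make up, a single barrier moves by a median of 1.8 kcal/mol, the gap of a pair by a median of 0.1 kcal/mol, signs left aside; eight of ten gaps stay within 0.3 kcal/mol; 110 of the pairs have a gap that is called in electronic energy: in the zero-point-corrected energy the order is kept in 109 of these, turned round in none and too close to call in 1; this pair is among those counted. With a further pair of the class in view, the gap in the zero-point-corrected energy is estimated as the gap in electronic energy, plus or minus 0.3 kcal/mol in eight cases of ten; a barrier by itself moves by 1.8 kcal/mol in the median, at least twice as far as a gap (0.1 kcal/mol); these numbers are on the change of the kind of energy alone, not on how true the harmonic treatment is. For this pair the gap's move is 0.4 kcal/mol: beyond the 0.3 kcal/mol that covers eight cases of ten; and the order stands: the lower barrier is the 4-pyridyl member's in electronic energy and in the zero-point-corrected energy.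

How often such an estimate holds was counted on some computed cases of the class; for further cases it may hold less often.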